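`C[c:9]1[n:8][n:1](C#N)[c:7](=O)[o:5]1`

Methyl group on C9, cyano group on N1, exocyclic carbonyl oxygen on C7: those are the substituents right at the reacting atoms in `C[c:9]1[n:8][n:1](C#N)[c:7](=O)[o:5]1>>C[C:9]#[N+:8][N-:1]C#N.O=[C:7]=[O:5]`. N8 and O5 carry no group of their own. The reactant is a neutral five-membered ring with two nitrogens, one oxygen and two carbons. Going round it: C9 to N8, N8 to N1, N1 to C7, C7 to O5, O5 back to C9. The step opens that ring at two places: C9-O5 breaks and N1-C7 breaks. C7 and O5 are neighbours in the ring, so the two cuts split it into a two-atom fragment and a three-atom fragment. The two-atom fragment leaves as carbon dioxide, where C7-O5 rises to a double bond and C7 now bears two double bonds to oxygen. The other product is an open chain in which C9 bears a triple bond to N8, N8 a formal positive charge and N1 a formal negative charge.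

This reaction's class has a card (a summary in numbers, counted over reactions of one class), which rests on 34 reactions of our own computing; each is, as drawn, a loss of carbon dioxide from a 1,3,4-oxadiazol-2(3H)-one to a nitrile imine; all of them start from a 3-methyl-1,3,4-oxadiazol-2-one with a group at position 5, a 3-ethyl-1,3,4-oxadiazol-2-one with a carbon group at position 5, a 5-methyl or 5-phenyl-1,3,4-oxadiazol-2-one with a group on nitrogen 3, or a 5-methyl-3-phenyl-1,3,4-oxadiazol-2-one with a group in the meta position. Measured from the minimum at the reactant end of the path, every barrier here is an electronic energy at ωB97M-V/def2-TZVP//B3LYP-D3(BJ)/def2-SVP in the gas phase. The card's barriers: median 58.8 kcal/mol; eight in ten from 57.0 kcal/mol to 61.1 kcal/mol. Tried on its own members, each left out in turn, the median of the others misses the calculated barrier by 1.6 kcal/mol on the mean; 79% of these estimates lie within two kcal/mol. For this reaction, left out of the count, the card says 58.8 kcal/mol. This reaction's barrier from the calculation itself is 52.7 kcal/mol. Against the card's middle eight tenths this barrier lies under the span's lower end. By 6.1 kcal/mol the estimate is too high: a miss larger than the card's mean error, 1.6 kcal/mol. At the saddle point, C9-O5 spans 2.30 Å to 2.52 Å over the card's middle eight tenths, is estimated at 2.47 Å and calculated at 2.12 Å; N1-C7 spans 1.65 Å to 1.76 Å over the card's middle eight tenths, is estimated at 1.67 Å and calculated at 1.90 Å.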